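`C[CH2:3]C.N[O:7][CH:4]=O`

The ring of reacting atoms at the saddle point has four members, C3, H3, O7 and C4, in the reaction `C[CH2:3]C.N[O:7][CH:4]=O>>C[CH:3](C)[CH:4]=O.N[OH:7]`. Sorted by what happens to the bonds, this step stands with steps that start from two molecules, from a public data set, recomputed at one level, in which likewise a carbon-carbon bond forms, a hydrogen-oxygen bond forms, a carbon-hydrogen bond breaks and a carbon-oxygen bond breaks. For the class it counts which bonds change and which of them share an atom, nothing else in the molecules; no member has more than 10 non-hydrogen atoms.

One molecule is propane. Its central carbon, C3, carries two methyl groups and two hydrogens, and one of those hydrogens is H3. The other molecule is the formate ester of hydroxylamine. Its oxygen O7 has two neighbours, the nitrogen of an amino group and the formyl carbon C4. C4 in turn carries a doubly bonded oxygen and a hydrogen of its own. Both molecules are neutral as drawn. Four bonds change in this one step. C3-H3 breaks and C4-O7 breaks. C3-C4 forms as the new carbon-carbon bond, and H3-O7 forms as the new hydrogen-oxygen bond. The products are isobutyraldehyde, whose C3 now bears the formyl carbon C4 where H3 stood, and hydroxylamine, whose O7 now bears the former H3 where C4 stood.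

Measured from the separated molecules, the two barriers share one level, B3LYP-D3(BJ)/def2-SVP in the gas phase, which also gave geometries and harmonic frequencies; in this class two molecules meet at the saddle point. No vibration is ever at rest; what all of them keep at absolute zero is the zero-point energy, and its change enters the barrier. This step's barrier goes from 71.7 kcal/mol in electronic energy to 69.2 kcal/mol with zero-point energy: by -2.5 kcal/mol. Over 71 counted steps of the class: a median correction of -3.0 kcal/mol, -4.0 kcal/mol to -2.1 kcal/mol for four in five; this step's correction lies inside that range. With 3.0 kcal/mol taken off, the electronic barrier met the barrier with zero-point energy within 1.0 kcal/mol in at least four of five counted steps; the same serves for a further step of the class. What the median correction gives here, 68.7 kcal/mol, misses the computed 69.2 kcal/mol by 0.5 kcal/mol: inside the margin.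

How often such an estimate holds was counted on some computed cases of the class; for further cases it may hold less often.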